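Let us put the bonds we have to make and break on the board, with the step as drawn: `C[CH2:5][OH:9].N#CC/[N:6]=[CH:8]/c1ccccc1>>C[CH:5]=[O:9].N#CC[NH:6][CH2:8]c1ccccc1`. Two bonds form, H5-C8 and H9-N6, and two break, H5-C5 and O9-H9. C5 carries a methyl group and O9, and O9 carries H9. In the other molecule, N6 carries a cyanomethyl group and is double-bonded to C8, and C8 carries a phenyl ring. So H5 travels from carbon to carbon, and H9 travels from oxygen to nitrogen. C5-O9 rises to a double bond, and C8-N6 drops to a single bond. As drawn, from left to right, this step is an uncatalysed transfer of two hydrogens from an alcohol to an imine.

Both hydrogens have to leave one molecule and arrive on the other, and the drawing alone leaves open what that costs. Our geometries come from B3LYP-D3(BJ)/def2-SVP: the saddle point and the minima on both sides were optimised there, and each other level is a single point on those geometries. How high does this saddle point stand above the separated alcohol and imine? How do the two product molecules stand against the two reactants? And how far does each number differ from level to level?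

The level is B3LYP-D3(BJ)/def2-SVP in the gas phase, the energies are given in electronic energy and a barrier is counted from the separated molecules, unless something else is named. For the saddle point, the calculation gives a 19.9 kcal/mol barrier at B3LYP-D3(BJ)/def2-SVP in the gas phase, in electronic energy, above the separated molecules. Between the two sides of the drawing we write a -4.7 kcal/mol reaction energy at B3LYP-D3(BJ)/def2-SVP in the gas phase, in electronic energy, between the separate, relaxed molecules of the two sides. That barrier is our reference for every shift from here on.

We begin by keeping the name of the functional and swapping only the basis set. The computed saddle point now carries a 22.4 kcal/mol barrier at B3LYP-D3(BJ)/6-31G(d)//B3LYP-D3(BJ)/def2-SVP in the gas phase, in electronic energy, above the separated molecules. Across the step we write a -4.9 kcal/mol reaction energy at B3LYP-D3(BJ)/6-31G(d)//B3LYP-D3(BJ)/def2-SVP in the gas phase, in electronic energy, between the separate, relaxed molecules of the two sides. How far is that barrier from our reference? Set against B3LYP-D3(BJ)/def2-SVP, B3LYP-D3(BJ)/6-31G(d)//B3LYP-D3(BJ)/def2-SVP raises the barrier, counted from the separated molecules, by 2.5 kcal/mol; both barriers are in electronic energy in the gas phase.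

Now we turn to two other functionals, one after the other, and with them to another basis set, which both of these levels share. We take M06-2X/def2-TZVP to begin with. Here the saddle point carries a 30.7 kcal/mol barrier at M06-2X/def2-TZVP//B3LYP-D3(BJ)/def2-SVP in the gas phase, in electronic energy, above the separated molecules. Across the step stands a -2.9 kcal/mol reaction energy at M06-2X/def2-TZVP//B3LYP-D3(BJ)/def2-SVP in the gas phase, in electronic energy, between the separate, relaxed molecules of the two sides. And the shift against our reference? Set against B3LYP-D3(BJ)/def2-SVP, M06-2X/def2-TZVP//B3LYP-D3(BJ)/def2-SVP raises the barrier, counted from the separated molecules, by 10.8 kcal/mol; both barriers are in electronic energy in the gas phase.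

The remaining level is ωB97X-D/def2-TZVP. For the saddle point we write a 28.6 kcal/mol barrier at ωB97X-D/def2-TZVP//B3LYP-D3(BJ)/def2-SVP in the gas phase, in electronic energy, above the separated molecules. Across the step stands a -5.1 kcal/mol reaction energy at ωB97X-D/def2-TZVP//B3LYP-D3(BJ)/def2-SVP in the gas phase, in electronic energy, between the separate, relaxed molecules of the two sides. One entry remains on the board, the shift once more. Set against B3LYP-D3(BJ)/def2-SVP, ωB97X-D/def2-TZVP//B3LYP-D3(BJ)/def2-SVP raises the barrier, counted from the separated molecules, by 8.7 kcal/mol; both barriers are in electronic energy in the gas phase.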